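The structures as drawn, `O=c1c(OC[CH:3]=[CH2:7])[c:4]ccn1[C@@H]1O[C@H](CO)[C@@H](O)[C@@H]1O>>O=c1c2[c:4](ccn1[C@@H]1O[C@H](CO)[C@@H](O)[C@@H]1O)[CH2:7][CH:3]CO2`, put the unpaired electron on C4, a ring carbon with no hydrogen. The neighbouring ring carbon bears the ether oxygen of an allyl group: the oxygen carries a methylene, that methylene is bonded to C3, and C3 is double-bonded to the terminal C7. The ring also holds a carbonyl group next to the nitrogen, and that nitrogen carries the sugar. Between the two structures, C7-C4 forms and C7-C3 drops to a single bond. In the product the unpaired electron sits on C3. In kind, the step is a closure of a six-membered ring by an aryl radical at an allyl group.

The forecaster judged C4 to be a very reactive centre. It reasoned that a strong carbon-carbon sigma bond in place of an alkene pi bond should make the step strongly exothermic, and that the transition state should be early. It thought the short tether would make the approach of C7 to the radical orbital hard, since the chain would have to twist. The forecaster expected an added free-energy cost from freezing the rotations of the allyl chain. The forecaster expected a long forming bond, pulled slightly shorter by the tether's geometry.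

Where do the two bonds stand at the transition state? The computed structure shows C7-C4 of length 2.31 Å at the saddle and a C7-C3 distance of 1.34 Å in the transition state. The guess of 2.28 Å for C7-C4 lay 0.03 Å too short. For comparison, the reactant has C7-C3 measuring 1.32 Å at the reactant end. The product has a C7-C4 separation of 1.51 Å at the end of the path and a C7-C3 distance of 1.48 Å at the product end of the path.

What remains is the energy of the step. For this question, the zero is the path's first minimum, with gas-phase free energy (298 K and 1 atm, low modes after Grimme). The coordinates and energies were taken from OrbMol v2, a neural network potential. The calculation assigns this closure a barrier of 7.4 kcal/mol. The blind forecast of 9.5 kcal/mol for the barrier was 2.1 kcal/mol too high. The step closes with a -37.6 kcal/mol reaction energy from the first minimum to the last. One initial conformer stands behind the barrier. The potential was trained to match ωB97M-V in def2-TZVPD.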